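Take the reaction as drawn and read off what sits at its reacting atoms: `O=C(C(F)(F)F)[C:1]#[N+:8][S-:3].CO[C@@H](C)[CH:7]=[O:9]>>CO[C@@H](C)[C@@H:7]1[S:3][N:8]=[C:1](C(=O)C(F)(F)F)[O:9]1`. Start at C1. This carbon carries a ketone carbonyl group, and the carbonyl carbon of that group in turn carries a trifluoromethyl group. What else is on C1? Only N8, joined to it by a triple bond. N8 carries S3, and S3 ends the chain with nothing further on it. As drawn, N8 has a formal positive charge and S3 a formal negative charge. So this molecule, `O=C([C:1]#[N+:8][S-:3])C(F)(F)F`, is a chain of three atoms with a single substituent, and that substituent stands on C1.

Now turn to the other molecule, `CO[C@@H](C)[CH:7]=[O:9]`. You are looking at an aldehyde: C7 bears a hydrogen and is double-bonded to O9. O9 carries nothing else. The neighbour of C7 is a stereocentre, and it bears a methoxy group, a methyl group and a hydrogen.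

As drawn, from left to right, this step is a 1,3-dipolar cycloaddition of a nitrile sulfide to a carbonyl group.

Which atoms meet? Read that from the product, `CO[C@@H](C)[C@H:7]1[O:9][C:1](C(=O)C(F)(F)F)=[N:8][S:3]1`. Two bonds form, C1-O9 and S3-C7. The carbon end of the chain takes the aldehyde oxygen, and the sulfur end takes the aldehyde carbon. What becomes of the bonds already present? O9-C7 drops to a single bond. C1-N8, a triple bond in the reactant as drawn, stands as a double bond in the product. The nitrogen-sulfur bond stays in place, and the product carries no formal charges.

What does the product look like? It holds a five-membered ring. Going round that ring, you meet O9, C1, N8, S3 and C7. The ketone group with its trifluoromethyl group still sits on C1, which is now a ring carbon. C7 is now drawn as a stereocentre, bearing a hydrogen, S3, O9 and the carbon with the methoxy and methyl groups.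

At B3LYP-D3(BJ)/def2-SVP in the gas phase: electronic energies, counted from the complex of the two partners; a bond's progress is the share made of its change in Wiberg bond order between the path's two ends. This step's barrier is 9.4 kcal/mol and its reaction energy -26.8 kcal/mol. The saddle point in numbers: C1-O9 1.98 Å (bond order 0.30) and S3-C7 2.57 Å (bond order 0.33). On the mean the two forming bonds have come 31% of their way at the saddle point; the 56 steps of its class computed alike show a median of 32%, eight of ten between 29% and 34%: this step lies inside that span. These steps split at their median reaction energy, -23.5 kcal/mol: the more downhill half has its saddle points at a median of 31%, the other half at 32%: within a point of each other: in this class the two halves do not part; this step is of the more downhill half. Beside two other classes computed alike, from the most downhill on, each with its median reaction energy and the median of how far the bonds have come at its saddle points: 39 steps of the kind a [2+2] cycloaddition of a ketene with an alkyne to a cyclobutenone: -40.0 kcal/mol, 42%; this step's own class, 56 steps: -23.5 kcal/mol, 32%; 35 steps of the kind a [2+2] cycloreversion of a cyclobutanone to a ketene and an alkene: +22.7 kcal/mol, 52%. Eight of ten or more of the steps of this step's class keep within 3 points of its median; allow for as much on a next step of the class. B3LYP-D3(BJ)/def2-SVP puts this step's reaction energy too high: on the same geometries ωB97M-V/def2-TZVP gives -37.9 kcal/mol. At ωB97M-V/def2-TZVP the median reaction energy for this step's class would be about -36 kcal/mol in place of -23.5 kcal/mol.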